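The groups on the reacting atoms can be read straight off the drawn reaction: `C[C:8]#[N+:6][CH2-:2].C[C:1]#[C:4]Br>>C[C:8]1=[N:6][CH2:2][C:4](Br)=[C:1]1C`. As drawn, from left to right, this step is a 1,3-dipolar cycloaddition of a nitrile ylide to an alkyne.

The ylide is built on a chain of three atoms. At one end of that chain stands C8, which carries a methyl group and is triply bonded to N6. N6 carries the formal positive charge and has a single bond to C2. C2 is a methylene end with two hydrogens, and it carries the formal negative charge. The alkyne has two different ends. C1 carries a methyl group, C4 carries a bromine atom, and a triple bond joins the two carbons. Beyond these groups the two molecules carry nothing else: the ylide has one methyl group, and the alkyne has one methyl group and one bromine atom.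

Two bonds form in this step, and the drawing says which atoms pair up. C8-C1 forms between the two carbons that carry methyl groups. C2-C4 forms between the methylene end of the ylide and the carbon that carries bromine. C1-C4 drops to a double bond.

What is new in the product is a ring of five atoms, closed by those two bonds, and the formal charges of the ylide are gone from the drawing. The ring holds a double bond from C8 to N6 and a single bond from N6 to the methylene carbon C2. C8 and C1 are neighbours, and each bears its methyl group, while C4 bears the bromine atom.

In this class two molecules meet at the saddle point; level, geometries and harmonic frequencies: B3LYP-D3(BJ)/def2-SVP; ideal gases, 298.15 K, 1 atm each; barriers count from the separated molecules. A Gibbs free energy of activation adds to the electronic barrier the changes in zero-point energy, thermal enthalpy and, times minus the temperature, entropy. A correction of +11.3 kcal/mol leads from 6.5 kcal/mol in electronic energy to 17.8 kcal/mol in free energy. The entropy term alone comes to +10.7 kcal/mol: at the saddle point two molecules move as one unit, and free motion has turned into vibration. Over 31 counted reactions of the class: a median of +12.4 kcal/mol, +11.3 kcal/mol to +13.9 kcal/mol for four in five; here it lies at the lower end of that range. Among these reactions a correction of +12.4 kcal/mol brought the electronic barrier to the one in free energy, within a margin of 1.5 kcal/mol, in at least four cases in five. 6.5 kcal/mol plus 12.4 kcal/mol makes 18.9 kcal/mol; computed: 17.8 kcal/mol; the gap, 1.1 kcal/mol, lies inside the margin.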